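For the step `COc1ccc([C:4]2=[CH:7][CH2:5][S:8][CH:1]=[CH:3]2)cc1>>COc1ccc(/[C:4]([CH:7]=[CH2:5])=[CH:3]/[CH:1]=[S:8])cc1`, how high is the barrier, and where on the path does the transition state lie?

On the ring, C4 carries the methoxyphenyl group, and its neighbours are C7 and C3. The other neighbour of C7 is the saturated methylene carbon C5, which is bonded to S8. S8 closes the ring through C1, and C1, C3 and C7 each carry one hydrogen. The reactant is drawn with a six-membered ring that holds one sulfur atom and two carbon-carbon double bonds.

As drawn, from left to right, this step is a six-electron ring opening of a 2H-thiopyran, in which the bond from sulfur to the saturated ring carbon breaks, to an open-chain thiocarbonyl compound with a cis middle double bond.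

Read from the two structures, S8-C5 breaks. S8-C1 rises to a double bond, C5-C7 rises to a double bond and C4-C3 rises to a double bond. C7-C4 drops to a single bond and C3-C1 drops to a single bond. In the open chain C5 is a terminal methylene group, C1 is the thiocarbonyl carbon, and the methoxyphenyl group stays on C4.

The forecaster reasoned that no second event accompanies the loss of S8-C5 and that the path should run in one stage. The forecaster argued that a carbon-sulfur double bond is a weak linkage and that the open chain should lie above the ring. A step that climbs in this way should have a late transition state, with S8-C5 largely broken and the new pi system substantially developed. The forecaster thought that the long, polarizable carbon-sulfur bond should break with some ease. The forecaster judged that the climb to the open chain should push the barrier up all the same. It reasoned that the loss of cyclic conjugation and the weak thiocarbonyl group should weigh on the barrier too, but it was mistaken about the first: with C5 saturated, the thiopyran ring has no cyclic conjugation to lose.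

Now the path itself. Unless something else is named, barriers are counted from the minimum at the reactant end of the path and given in electronic energy, in the gas phase, at B3LYP-D3(BJ)/def2-SVP. The bond orders are of Wiberg's kind, in the IAO basis. The bond to watch is S8-C5: at 1% of the stretch of the path in which the bonds change, the electronic energy at B3LYP-D3(BJ)/def2-SVP in the gas phase is 4.5 kcal/mol above the minimum at the reactant end of the path, with S8-C5 at 1.96 Å (bond order 0.94).

Where does the transition state lie? 66% of the stretch of the path in which the bonds change lies before the transition state. The blind forecast that the transition state would be late holds: judged by how far the bond change has come at the transition state, 75% (under 40% early, over 60% late), the transition state is late; the per cent of the stretch says where it lies on the way, which is another measure. At the transition state the bond to read is again S8-C5: at 66% of the stretch of the path in which the bonds change, the electronic energy at B3LYP-D3(BJ)/def2-SVP in the gas phase is 21.8 kcal/mol above the minimum at the reactant end of the path, with S8-C5 at 2.60 Å (bond order 0.30). For the whole step, the calculation finds a 20.0 kcal/mol reaction energy in electronic energy between the minima at the two ends of the path at B3LYP-D3(BJ)/def2-SVP in the gas phase.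

How high is the barrier? The calculation gives a barrier that comes to 30.1 kcal/mol in electronic energy above the minimum at the reactant end of the path at ωB97M-V/def2-TZVP//B3LYP-D3(BJ)/def2-SVP in the gas phase. Beside it stands a barrier that comes to 21.8 kcal/mol in electronic energy above the minimum at the reactant end of the path at B3LYP-D3(BJ)/def2-SVP in the gas phase. The blind forecast of 32.0 kcal/mol for the barrier in electronic energy above the minimum at the reactant end of the path at B3LYP-D3(BJ)/def2-SVP in the gas phase lies 10.2 kcal/mol over the calculated value. As for the shape of the path, the blind forecast that the path would run in one stage holds: the path runs in one stage.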